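`c1coc([C:3]#[C:2][CH2:8][O:5][CH:9]=[CH2:1])c1>>c1coc([C:3]([CH2:1][CH:9]=[O:5])=[C:2]=[CH2:8])c1`

`Cl[C:3]#[C:2][CH2:8][O:5][CH:9]=[CH2:1]>>Cl[C:3]([CH2:1][CH:9]=[O:5])=[C:2]=[CH2:8]`

The pair shown is made of two reactions of a single class: each time, from left to right as drawn, a propargyl Claisen-type [3,3]-sigmatropic rearrangement to an allene.

The 2-furyl member and the chloro member share one chain of reacting atoms on the left-hand side: C1 and C9 are the vinyl carbons, C9 carries O5, O5 is joined to the methylene carbon C8, and C8 is joined to C2, one end of the alkyne C2-C3. On the right-hand side, each member is an allene with an aldehyde arm. Read the allene from its end: C8 is terminal, C2 central, C3 substituted. The arm runs from C3 through the methylene carbon C1 to the aldehyde carbon C9, with O5 as its oxygen. New bond on the right: C1-C3. Gone from the left: O5-C8. Among the bonds present on both sides, C9-O5 rises to a double bond, C8-C2 rises to a double bond and C1-C9 drops to a single bond, while C2-C3 is triple on the left and double on the right. The one changed group sits on C3: a 2-furyl group in the 2-furyl member, a chlorine atom in the chloro member. On both sides it is bonded directly to C3, an atom whose bonds change.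

One definition serves both members: right-hand side less left-hand side, taken between the reactant and the product, each at its lowest located minimum; the same structures, those optimised at B3LYP-D3(BJ)/def2-SVP, are used at both levels; lower means more negative or less positive, and a lower member is named only where the two differ by more than 1.0 kcal/mol; the reaction energies compared are electronic ones, for the gas phase. The reaction energies at B3LYP-D3(BJ)/def2-SVP are -22.8 kcal/mol (the 2-furyl member) and -27.7 kcal/mol (the chloro member): the chloro member is lower in reaction energy by 4.9 kcal/mol. At ωB97M-V/def2-TZVP the reaction energy of the 2-furyl member is -22.2 kcal/mol and that of the chloro member -26.4 kcal/mol; the two differ by 4.2 kcal/mol, with the chloro member the lower. The difference, the chloro member's reaction energy less the 2-furyl member's, is itself a reaction energy: that of a formal exchange, the chloro member's reaction run forwards and the 2-furyl member's run backwards. On going from B3LYP-D3(BJ)/def2-SVP to ωB97M-V/def2-TZVP the reaction energy of the 2-furyl member shifts by +0.6 kcal/mol, the one of the chloro member by +1.3 kcal/mol; the difference between the two changes by 0.7 kcal/mol, from -4.9 kcal/mol to -4.2 kcal/mol. For this class the count runs over 80 pairs, which draw on 55 reactions: 0.7 kcal/mol is the median size of a difference's change, 0.8 kcal/mol that of a reaction energy's shift; in eight pairs out of ten the change is 1.4 kcal/mol or less; a lower member is named at B3LYP-D3(BJ)/def2-SVP in 70 pairs; at ωB97M-V/def2-TZVP that member stays lower in 66, gives way in none, and the call is too close in 4; this pair was itself counted for the class. Given a further pair from this class, take the difference at ωB97M-V/def2-TZVP to be its value at B3LYP-D3(BJ)/def2-SVP: within 1.4 kcal/mol of that value eight times out of ten; the lower member stays the lower in 66 of 70 pairs that can be ranked; for a single reaction energy the median shift is 0.8 kcal/mol: above a difference's 0.7 kcal/mol, yet under twice that; the 1.4 kcal/mol reflects how the differences scatter, not how accurate either level is. This pair: a change of 0.7 kcal/mol in the difference, within the 1.4 kcal/mol that covers eight pairs in ten; and the chloro member keeps the lower reaction energy from B3LYP-D3(BJ)/def2-SVP to ωB97M-V/def2-TZVP.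

How often such an estimate holds was counted on some computed cases of the class; for further cases it may hold less often.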